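`[CH:7]#[N+:8][O-:9].CCS(=O)(=O)[C:5]#[N:3]>>CCS(=O)(=O)[c:5]1[o:9][n:8][cH:7][n:3]1`

`C[C:7]#[N+:8][O-:9].CCS(=O)(=O)[C:5]#[N:3]>>CCS(=O)(=O)[c:5]1[o:9][n:8][c:7](C)[n:3]1`

Taken from left to right as drawn, each of the two reactions is a 1,3-dipolar cycloaddition of a nitrile oxide to a cyano group.

Both reactions share one partner on the left-hand side, the ethylsulfonyl cyanide `CCS(=O)(=O)[C:5]#[N:3]`, in which the sulfonyl sulfur is bonded to C5 and C5 carries a triple bond to N3. Both also share the chain C7, N8, O9 of the other partner, with a triple bond C7-N8, a positive formal charge on N8 and a negative formal charge on O9. In the hydrogen member this partner is `[CH:7]#[N+:8][O-:9]`, with a hydrogen atom on C7; in the methyl member it is `C[C:7]#[N+:8][O-:9]`, with a methyl group on C7. The right-hand side of each reaction is one molecule: `CCS(=O)(=O)[c:5]1[n:3][cH:7][n:8][o:9]1` for the hydrogen member and `CCS(=O)(=O)[c:5]1[n:3][c:7](C)[n:8][o:9]1` for the methyl member. Its five-membered ring runs C5, O9, N8, C7, N3 and back to C5, and it carries no formal charges. The right-hand side has two bonds that the left-hand side lacks, C7-N3 and O9-C5. The triple bonds C7-N8 and N3-C5 are gone, while each of these atom pairs remains joined within the ring. The one group that is changed, hydrogen against methyl, sits on C7 on both sides, directly on an atom whose bonds change: at the end of the chain on the left-hand side, and in the ring between N8 and N3 on the right-hand side.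

The level B3LYP-D3(BJ)/def2-SVP and the gas phase are common to the four reaction energies; the structures of reactants and products were optimised once, at B3LYP-D3(BJ)/def2-SVP, and their harmonic frequencies come from that level too; right-hand side less left-hand side, taken between the separate, relaxed molecules of the two sides: that is either member's reaction energy; reaction energies are ranked with their signs, the more negative being the lower, and not ranked at 1.0 kcal/mol or less apart; free energy is meant at 298.15 K, with each molecule as an ideal gas at 1 atm; where two molecules become one, the free motion of two is traded for vibration in one, and the entropy so lost puts the reaction energy in free energy above the electronic one.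

In electronic energy the reaction energy of the hydrogen member is -58.1 kcal/mol and that of the methyl member -59.0 kcal/mol: too close to call, the difference being 0.9 kcal/mol.

In free energy, -41.2 kcal/mol is computed as the reaction energy of the hydrogen member, -42.5 kcal/mol as that of the methyl member; the difference comes to 1.3 kcal/mol, and the lower value belongs to the methyl member.

Run the methyl member's reaction forwards and the hydrogen member's backwards, on paper: the energy of that exchange is the methyl member's reaction energy less the hydrogen member's.

The shifts from electronic energy to free energy are +16.9 kcal/mol (the hydrogen member) and +16.5 kcal/mol (the methyl member); with its sign, the difference is -0.9 kcal/mol before and -1.3 kcal/mol after the change, 0.4 kcal/mol apart.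

The count for this class covers 60 pairs built from 45 reactions: the median sizes are 17.7 kcal/mol for the shift of a reaction energy and 0.5 kcal/mol for the change of a difference; in eight pairs out of ten the change stays at 1.3 kcal/mol or less; a lower member can be named in electronic energy in 39 pairs: in free energy the same member is lower in 31, the other in none, and the call is too close in 8; the pairs counted for the class include this pair.

If a pair is a new one of this class, estimate the difference in free energy by the one in electronic energy; eight times out of ten the two lie within 1.3 kcal/mol; the lower member stays the lower in 31 of 39 pairs that can be ranked; one reaction energy alone shifts by 17.7 kcal/mol in the median, at least double the 0.5 kcal/mol of a difference; the accuracy of the harmonic treatment is not what these counts test.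

Carried over unchanged, this pair's difference would be off by 0.4 kcal/mol, within the 1.3 kcal/mol allowed; in electronic energy no lower member can be named, while in free energy the methyl member lies lower.

How often such an estimate holds was counted on some computed cases of the class; for further cases it may hold less often.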